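We start with the ring of reacting atoms at the saddle point, and we put the step on the board: `CC(=O)O/[CH:6]=[CH:5]/[CH:9]=[CH:1]/C.C/[CH:4]=[CH:8]\C=O>>CC(=O)O[C@H:6]1[CH:5]=[CH:9][C@@H:1](C)[C@@H:8](C=O)[C@H:4]1C`. At the saddle point those reacting atoms form a ring of six atoms: C1, C9, C5, C6, C4 and C8. The step drawn here, read from left to right, is a Diels-Alder reaction.

In `C/[CH:1]=[CH:9]/[CH:5]=[CH:6]/OC(C)=O`, C6 carries the ester oxygen and C1 a methyl group. In `C/[CH:4]=[CH:8]\C=O`, C8 carries the formyl group and C4 a methyl group. Reading on to `CC(=O)O[C@H:6]1[CH:5]=[CH:9][C@@H:1](C)[C@@H:8](C=O)[C@H:4]1C`, we see two new bonds, C1-C8 and C6-C4. C8-C4, C1-C9 and C5-C6 each drop to a single bond, and C9-C5 rises to a double bond.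

Our geometries come from one level: the saddle point and the minima on both sides are optimised at B3LYP-D3(BJ)/def2-SVP, and each remaining level on our board is a single point on those geometries. This saddle point is endo, with the formyl group s-cis to the reacting C8-C4 double bond. What is open? How high is this one barrier at each level? What reaction energy does each level give? And how large is each shift against the geometry's own level?

Before any number, a word on how we count: energies are given in electronic energy at B3LYP-D3(BJ)/def2-SVP in the gas phase and a barrier is counted from the separated molecules, unless something else is named. We begin with a barrier of 11.0 kcal/mol at B3LYP-D3(BJ)/def2-SVP in the gas phase, in electronic energy, above the separated molecules. Next on the board stands a barrier of 9.4 kcal/mol at PBE0-D3(BJ)/def2-SVP//B3LYP-D3(BJ)/def2-SVP in the gas phase, in electronic energy, above the separated molecules. Then comes a barrier of 14.0 kcal/mol at M06-2X/6-311+G(d,p)//B3LYP-D3(BJ)/def2-SVP in the gas phase, in electronic energy, above the separated molecules. Beside it we write a barrier of 16.5 kcal/mol at ωB97X-D/6-311+G(d,p)//B3LYP-D3(BJ)/def2-SVP in the gas phase, in electronic energy, above the separated molecules. The final entry in this column is a barrier of 17.1 kcal/mol at ωB97M-V/def2-TZVP//B3LYP-D3(BJ)/def2-SVP in the gas phase, in electronic energy, above the separated molecules.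

Now the reaction energies, level by level in the same order. For the step as a whole we begin with a reaction energy of -39.2 kcal/mol at B3LYP-D3(BJ)/def2-SVP in the gas phase, in electronic energy, between the separate, relaxed molecules of the two sides. Next we write a reaction energy of -48.2 kcal/mol at PBE0-D3(BJ)/def2-SVP//B3LYP-D3(BJ)/def2-SVP in the gas phase, in electronic energy, between the separate, relaxed molecules of the two sides. Then comes a reaction energy of -44.1 kcal/mol at M06-2X/6-311+G(d,p)//B3LYP-D3(BJ)/def2-SVP in the gas phase, in electronic energy, between the separate, relaxed molecules of the two sides. Beside it stands a reaction energy of -44.0 kcal/mol at ωB97X-D/6-311+G(d,p)//B3LYP-D3(BJ)/def2-SVP in the gas phase, in electronic energy, between the separate, relaxed molecules of the two sides. The column closes with a reaction energy of -43.6 kcal/mol at ωB97M-V/def2-TZVP//B3LYP-D3(BJ)/def2-SVP in the gas phase, in electronic energy, between the separate, relaxed molecules of the two sides.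

Now we return to the barrier and take the shifts against the geometry's own level.

From B3LYP-D3(BJ)/def2-SVP to PBE0-D3(BJ)/def2-SVP//B3LYP-D3(BJ)/def2-SVP the barrier, counted from the separated molecules, falls by 1.6 kcal/mol; both barriers are in electronic energy in the gas phase. Next, from B3LYP-D3(BJ)/def2-SVP to M06-2X/6-311+G(d,p)//B3LYP-D3(BJ)/def2-SVP the barrier, counted from the separated molecules, rises by 3.0 kcal/mol; both barriers are in electronic energy in the gas phase. Then, from B3LYP-D3(BJ)/def2-SVP to ωB97X-D/6-311+G(d,p)//B3LYP-D3(BJ)/def2-SVP the barrier, counted from the separated molecules, rises by 5.5 kcal/mol; both barriers are in electronic energy in the gas phase. And finally, from B3LYP-D3(BJ)/def2-SVP to ωB97M-V/def2-TZVP//B3LYP-D3(BJ)/def2-SVP the barrier, counted from the separated molecules, rises by 6.1 kcal/mol; both barriers are in electronic energy in the gas phase.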